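Exam question: trace the path of the reaction `COC(=O)[N-:3][N+:9](C)=[CH2:7].CO[C:8]#[CH:1]>>COC(=O)[N:3]1[N:9](C)[CH2:7][C:8](OC)=[CH:1]1` from its reactant end to its product end, and state the place of the transition state and the height of the barrier.

Answer: C7-C8 and N3-C1 have to be made, and the drawing shows no two bonded atoms parted. C7 is the methylene carbon of `[CH2:7]=[N+:9](C)[N-:3]C(=O)OC`, doubly bonded to the cationic nitrogen N9, which also carries a methyl group. N3 is the anionic nitrogen of the same molecule; it is bonded to N9 and carries the methoxycarbonyl group. C8 and C1 are the two alkyne carbons of `[CH:1]#[C:8]OC`: C8 carries the methoxy group and C1 carries a hydrogen. C7-N9 drops to a single bond, and the triple bond C8-C1 becomes a double bond. C7 is then joined to C8, C8 to C1, C1 to N3, N3 to N9 and N9 to C7, so a ring closes. The drawn product `COC(=O)N1C=C(OC)CN1C` has a five-membered ring. In that ring the formal charges of the starting molecule are gone, the methoxy group stands on a carbon of the double bond, and the hydrogen stays on the other.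

The step drawn here, read from left to right, is a 1,3-dipolar cycloaddition of an azomethine imine to an alkyne.

Two conventions stand ahead of the numbers. Unless something else is named, an energy here is an electronic energy at B3LYP-D3(BJ)/def2-SVP in the gas phase and a barrier is counted from the complex of the two partners. In the same way, bond orders are Wiberg bond orders in the IAO basis.

Where does the transition state lie? The transition state lies at 29% of the stretch of the path in which the bonds change. Look at C7 with C8 and at N3 with C1, the two pairs that carry the new bonds: 29% into the stretch of the path in which the bonds change, the electronic energy at B3LYP-D3(BJ)/def2-SVP in the gas phase stands at 13.3 kcal/mol above the complex of the two partners; C7-C8 is 2.17 Å long (bond order 0.31), N3-C1 is 2.45 Å long (0.20).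

How high is the barrier? The calculation gives a barrier that comes to 13.3 kcal/mol in electronic energy above the complex of the two partners at B3LYP-D3(BJ)/def2-SVP in the gas phase. Beside it stands a barrier that comes to 15.1 kcal/mol in electronic energy above the complex of the two partners at ωB97M-V/def2-TZVP//B3LYP-D3(BJ)/def2-SVP in the gas phase.

Is the transition state early or late? Early or late is judged here by the bond orders: on average the two forming bonds have come 25% of their way at the transition state (early under 40%, late over 60%), which makes it early; the place on the way, in per cent of the stretch, is a second measure. The path has a single stage.

And what are the lengths of C7-C8 and N3-C1 on the far side of the barrier? 98% into the stretch of the path in which the bonds change, the electronic energy at B3LYP-D3(BJ)/def2-SVP in the gas phase stands at 43.8 kcal/mol below the complex of the two partners; C7-C8 is 1.52 Å long (bond order 0.97), N3-C1 is 1.50 Å long (0.95). At 98% of that stretch the path is not yet at its end: the energy there lies 18.1 kcal/mol above the minimum at the product end of the path. The step as drawn has a reaction energy that comes to -61.9 kcal/mol in electronic energy between the minima at the two ends of the path at B3LYP-D3(BJ)/def2-SVP in the gas phase.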